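`C[C@@H:4]1[CH:1]=[C:2](C(F)(F)F)[CH2:3][N:7]=[N:8]1`

A methyl group sits on C4, which is bonded to N8 and to the ring carbon C1. A trifluoromethyl group sits on C2, which stands next to the methylene carbon C3, and C3 carries N7. C1 and C2 share the carbon-carbon double bond of the six-membered ring, while N7 and N8 share its nitrogen-nitrogen double bond. The step as drawn is `C[C@@H:4]1[CH:1]=[C:2](C(F)(F)F)[CH2:3][N:7]=[N:8]1>>C/[CH:4]=[CH:1]/[C:2](C(F)(F)F)=[CH2:3].[N:7]#[N:8]`. As drawn, from left to right, this step is a retro-Diels-Alder loss of dinitrogen from a 3,6-dihydropyridazine to a diene. Reading the two sides against each other, C4-N8 and C3-N7 break, and N7 and N8 leave as dinitrogen with a triple bond between them. C4-C1 rises to a double bond, C2-C3 rises to a double bond, and C1-C2 drops to a single bond. The methyl group ends on the terminal carbon C4 of the diene, and the trifluoromethyl group stays on its inner carbon C2. The saddle point and the minima on both sides were optimised at B3LYP-D3(BJ)/def2-SVP, and each further level is a single point on those geometries. How high does the saddle point stand above the reactant, and how much energy separates the two sides of the step? How far do these numbers differ from level to level? Energies are given in electronic energy at B3LYP-D3(BJ)/def2-SVP in the gas phase, unless something else is named, and a barrier is counted from the reactant at its lowest located minimum. For the loss of dinitrogen from this ring, the calculation arrives at a barrier in electronic energy above the reactant at its lowest located minimum at B3LYP-D3(BJ)/def2-SVP in the gas phase that comes to 8.7 kcal/mol. The step as a whole carries a -31.0 kcal/mol reaction energy in electronic energy between the separate, relaxed molecules of the two sides at B3LYP-D3(BJ)/def2-SVP in the gas phase. What does the first single point make of the same saddle point? It yields a barrier in electronic energy above the reactant at its lowest located minimum at B3LYP/6-31G(d)//B3LYP-D3(BJ)/def2-SVP in the gas phase that comes to 7.9 kcal/mol. For the two sides of the step, the same single point returns a -34.3 kcal/mol reaction energy in electronic energy between the separate, relaxed molecules of the two sides at B3LYP/6-31G(d)//B3LYP-D3(BJ)/def2-SVP in the gas phase. Set against B3LYP-D3(BJ)/def2-SVP, B3LYP/6-31G(d)//B3LYP-D3(BJ)/def2-SVP moves the barrier, counted from the reactant at its lowest located minimum, by 0.7 kcal/mol, which counts as about the same, both in electronic energy in the gas phase. What does a further single point make of it? Here the saddle point comes out with a barrier in electronic energy above the reactant at its lowest located minimum at M06-2X/6-31G(d)//B3LYP-D3(BJ)/def2-SVP in the gas phase that comes to 11.4 kcal/mol. The two sides of the step stand apart by a -31.4 kcal/mol reaction energy in electronic energy between the separate, relaxed molecules of the two sides at M06-2X/6-31G(d)//B3LYP-D3(BJ)/def2-SVP in the gas phase. Set against B3LYP-D3(BJ)/def2-SVP, M06-2X/6-31G(d)//B3LYP-D3(BJ)/def2-SVP raises the barrier, counted from the reactant at its lowest located minimum, by 2.7 kcal/mol, both in electronic energy in the gas phase.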